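`C[C:6](=O)[O:8]/[CH:4]=[CH:5]\[CH:2]=[N:9]\c1ccccc1>>C[C:6](=O)[N:9](c1ccccc1)/[CH:2]=[CH:5]\[CH:4]=[O:8]`

`C[C:6](=O)[O:8]/[CH:4]=[CH:5]\[CH:2]=[N:9]\c1ccc([N+](=O)[O-])cc1>>C[C:6](=O)[N:9](c1ccc([N+](=O)[O-])cc1)/[CH:2]=[CH:5]\[CH:4]=[O:8]`

As drawn, from left to right, either reaction is a 1,5-shift of an acyl group from oxygen to nitrogen.

The hydrogen member and the nitro member share one reacting chain, and each label names the same atom in both. Each reactant is the acetate ester of an enol: the acetyl carbon C6 is bonded to O8, O8 to C4, and C4 carries a double bond to C5. C5 is joined by a single bond to C2, and C2 is the carbon of an imine whose nitrogen, N9, bears an aromatic ring. The chain O8, C4, C5, C2, N9 has five atoms, with the acetyl group on one end of it.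

As drawn, N9-C6 forms and O8-C6 breaks, so the acetyl group ends on N9. Within the chain, C4-O8 rises to a double bond, C5-C4 drops to a single bond, C2-C5 rises to a double bond, and N9-C2 drops to a single bond. Each product is an amide at N9, with C6 as its carbonyl carbon, and the chain ends in an aldehyde at C4, with O8 as its oxygen.

The one change lies on the aromatic ring. In the hydrogen member, the ring carbon para to the carbon that bears N9 carries hydrogen; in the nitro member, that ring carbon carries a nitro group. This ring carbon is neither a reacting atom nor a neighbour of one.

Both members' barriers are counted from the reactant at its lowest located minimum; the level and the medium stay the same throughout: B3LYP-D3(BJ)/def2-SVP, in the gas phase; which barrier is the lower is said only for gaps over 1.0 kcal/mol; each structure is optimised at B3LYP-D3(BJ)/def2-SVP, and the harmonic frequencies are computed on it at the same level; a zero-point-corrected energy holds the electronic energy and the zero-point energy of the harmonic vibrations.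

In electronic energy the calculation gives 12.9 kcal/mol for the hydrogen member and 14.2 kcal/mol for the nitro member; the gap is 1.3 kcal/mol, and the lower barrier is the hydrogen member's.

In the zero-point-corrected energy the barrier is 12.7 kcal/mol for the hydrogen member and 13.9 kcal/mol for the nitro member, a gap of 1.2 kcal/mol with the hydrogen member as the lower.

Going from electronic energy to the zero-point-corrected energy, the barrier of the hydrogen member moves by -0.2 kcal/mol, that of the nitro member by -0.3 kcal/mol; the nitro member's barrier less the hydrogen member's makes a gap of +1.3 kcal/mol before the change and of +1.2 kcal/mol after, a move of 0.1 kcal/mol.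

Across 171 counted pairs of 150 reactions in this class, the median size of a barrier's move is 0.2 kcal/mol, that of a gap's move 0.1 kcal/mol; 0.3 kcal/mol or less holds for eight of ten gaps; counted over the 104 pairs whose gap is called in electronic energy: the same order in the zero-point-corrected energy in 100, the other order in none, too close to call in 4; this pair is one of those counted.

Should a further pair of this class come up, take the gap in electronic energy as the estimate of the gap in the zero-point-corrected energy, usually to within 0.3 kcal/mol; a barrier by itself moves by 0.2 kcal/mol in the median, at least twice as far as a gap (0.1 kcal/mol); how true the harmonic treatment is lies outside these numbers.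

Here the gap moves by 0.1 kcal/mol and so lies within the 0.3 kcal/mol that eight of ten keep; the hydrogen member has the lower barrier in electronic energy and in the zero-point-corrected energy alike: the order holds.

How often such an estimate holds was counted on some computed cases of the class; for further cases it may hold less often.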